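`CCOC(=O)C/[C:5]([CH2:3]C(=O)OCC)=[O+:9]/[O-:7]>>CCOC(=O)C/[C:5](=[CH:3]\C(=O)OCC)[O:9][OH:7]`

`c1cncc(C/[C:5](=[O+:9]/[O-:7])[CH2:3]c2cccnc2)c1>>c1cncc(C/[C:5]([O:9][OH:7])=[CH:3]\c2cccnc2)c1`

As drawn, from left to right, either reaction is a 1,4-shift of a hydrogen from the syn alkyl group of a carbonyl oxide to its end oxygen.

Both reactions share one reacting core: a carbonyl oxide unit in which C5 is double-bonded to the positively charged O9, and O9 carries the negatively charged end oxygen O7. C5 also bears two carbon arms. The arm that reacts is C3, a carbon with two hydrogens, one of which is H3. In both members H3-C3 breaks and H3-O7 forms. C3-C5 rises to a double bond, and C5-O9 drops to a single bond. The two oxygen atoms stay bonded to each other, and O9 and O7 carry no formal charge in the products. Each product is a vinyl hydroperoxide: C5 is an alkene carbon bearing the peroxide chain, O7 is a hydroxyl oxygen, and C3 keeps its group and one hydrogen. The change from one member to the other is the group on C3, an atom that loses a bond. In the ethoxycarbonyl member this group is an ethyl ester, attached to C3 through its carbonyl carbon. In the 3-pyridyl member it is a pyridine ring of six atoms, attached to C3 through a ring carbon with one ring carbon between it and the ring nitrogen. The second arm on C5 is a methylene carbon carrying the same group as C3 in each member, and it stays unchanged in the reaction.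

Both members' barriers are counted from the reactant at its lowest located minimum; each structure is the one optimised at B3LYP-D3(BJ)/def2-SVP, whatever the level of its energy; no lower barrier is named where the two lie within 1.0 kcal/mol; the numbers compared are electronic energies in the gas phase. The barriers at B3LYP-D3(BJ)/def2-SVP are 11.8 kcal/mol for the ethoxycarbonyl member and 14.3 kcal/mol for the 3-pyridyl member, a gap of 2.5 kcal/mol with the ethoxycarbonyl member as the lower. At B3LYP-D3(BJ)/def2-TZVP the barrier is 13.1 kcal/mol for the ethoxycarbonyl member and 14.5 kcal/mol for the 3-pyridyl member; the ethoxycarbonyl member's is the lower by 1.4 kcal/mol. Set against B3LYP-D3(BJ)/def2-SVP, B3LYP-D3(BJ)/def2-TZVP moves the ethoxycarbonyl member's barrier by +1.3 kcal/mol and the 3-pyridyl member's by +0.2 kcal/mol; the 3-pyridyl member's barrier less the ethoxycarbonyl member's makes a gap of +2.5 kcal/mol before the change and of +1.4 kcal/mol after, a move of 1.1 kcal/mol. Across 82 counted pairs of 38 reactions in this class, a gap moves by 0.4 kcal/mol in the median where a barrier moves by 1.4 kcal/mol (sizes alone), and by 0.9 kcal/mol or less in eight pairs of ten; 54 of the pairs have a gap that is called at B3LYP-D3(BJ)/def2-SVP: at B3LYP-D3(BJ)/def2-TZVP the order is kept in 51 of these, turned round in none and too close to call in 3; this pair is among those counted. As for a further pair of this class, take the gap at B3LYP-D3(BJ)/def2-SVP as the estimate of the gap at B3LYP-D3(BJ)/def2-TZVP, usually to within 0.9 kcal/mol; the barriers themselves move at least twice as far: 1.4 kcal/mol in the median against 0.4 kcal/mol; these numbers are on the change of level alone, not on how true either level is. With 1.1 kcal/mol, the move of this pair's gap lies beyond the 0.9 kcal/mol that eight of ten keep; the ethoxycarbonyl member has the lower barrier at B3LYP-D3(BJ)/def2-SVP and at B3LYP-D3(BJ)/def2-TZVP alike: the order holds.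

How often such an estimate holds was counted on some computed cases of the class; for further cases it may hold less often.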